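Start with what the drawing gives you. In the pyrone `COC(=O)[c:7]1c(=O)o[cH:4][cH:3][cH:6]1`, C7 carries the ester group and sits next to the lactone carbonyl, while C4 carries a hydrogen and sits next to the ring oxygen. In the partner `C[C:1](C=O)=[CH2:2]`, C1 carries a methyl group and the aldehyde group, and C2 is a bare methylene end. Now the step as drawn: `COC(=O)[c:7]1c(=O)o[cH:4][cH:3][cH:6]1.C[C:1](C=O)=[CH2:2]>>COC(=O)[C@@:7]12C(=O)O[C@@H:4]([CH:3]=[CH:6]1)[C@@:1](C)(C=O)[CH2:2]2`. The step drawn here, read from left to right, is a Diels-Alder reaction of a 2-pyrone with an alkene.

Which bonds change? Two bonds form, C7-C2 and C4-C1. C2-C1 drops to a single bond, C7-C6 and C3-C4 each drop to a single bond, and C6-C3 rises to a double bond.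

What might you expect of the barrier? The forecaster reasoned that the pyrone ring must give up part of its stabilisation on the way up. It expected that loss to lift the barrier above that of a simple open-chain partner. The forecaster thought the ester on C7 and the ring oxygen would make a push-pull diene. It assumed the aldehyde would activate the alkene.

And the overall energy? The forecaster reasoned that turning two pi bonds into two sigma bonds should release a lot. It expected the lost ring stabilisation, the bicyclic lactone bridge and the two quaternary centres at C7 and C1 to take back much of that gain.

How high is the climb? The level is ωB97M-V/def2-TZVP//B3LYP-D3(BJ)/def2-SVP in the gas phase and the energies are given in electronic energy, unless something else is named; a barrier is counted from the separated molecules. The calculation gives a 19.0 kcal/mol barrier in electronic energy above the separated molecules at ωB97M-V/def2-TZVP//B3LYP-D3(BJ)/def2-SVP in the gas phase. The blind forecast of 25.0 kcal/mol for the barrier in electronic energy above the separated molecules at ωB97M-V/def2-TZVP//B3LYP-D3(BJ)/def2-SVP in the gas phase came out 6.0 kcal/mol too high.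

Where else can you start the count? The two partners can sit together as a complex, and that minimum is a zero of its own. Put your zero there and you meet a 24.8 kcal/mol barrier in electronic energy above the complex of the two partners at ωB97M-V/def2-TZVP//B3LYP-D3(BJ)/def2-SVP in the gas phase.

What if you keep the geometries and change the method? On the geometries optimised at B3LYP-D3(BJ)/def2-SVP, the saddle point's and those of the minima on both sides, the barrier in electronic energy above the separated molecules in the gas phase comes to 14.3 kcal/mol at B3LYP-D3(BJ)/def2-SVP, 14.9 kcal/mol at B3LYP-D3(BJ)/6-31G(d), 15.2 kcal/mol at M06-2X/6-31G(d), 15.7 kcal/mol at PBE0-D3(BJ)/def2-TZVP and 19.0 kcal/mol at ωB97M-V/def2-TZVP. Begin with the same functional on another basis set: in electronic energy in the gas phase, the change from B3LYP-D3(BJ)/def2-SVP to B3LYP-D3(BJ)/6-31G(d)//B3LYP-D3(BJ)/def2-SVP moves the barrier, counted from the separated molecules, by 0.6 kcal/mol, which counts as about the same. Change the functional too, and in electronic energy in the gas phase, the change from B3LYP-D3(BJ)/def2-SVP to M06-2X/6-31G(d)//B3LYP-D3(BJ)/def2-SVP moves the barrier, counted from the separated molecules, by 0.9 kcal/mol, which counts as about the same. The third comparison has a new functional and a new basis set: in electronic energy in the gas phase, the change from B3LYP-D3(BJ)/def2-SVP to PBE0-D3(BJ)/def2-TZVP//B3LYP-D3(BJ)/def2-SVP raises the barrier, counted from the separated molecules, by 1.4 kcal/mol.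

Where does the step lead? The step has a reaction energy of -26.8 kcal/mol in electronic energy between the separate, relaxed molecules of the two sides at ωB97M-V/def2-TZVP//B3LYP-D3(BJ)/def2-SVP in the gas phase. The blind forecast of -15.0 kcal/mol for the reaction energy in electronic energy between the separate, relaxed molecules of the two sides at ωB97M-V/def2-TZVP//B3LYP-D3(BJ)/def2-SVP in the gas phase came out 11.8 kcal/mol too high. The path shows a reaction energy of -21.1 kcal/mol in electronic energy between the minima at the two ends of the path at ωB97M-V/def2-TZVP//B3LYP-D3(BJ)/def2-SVP in the gas phase. You also find a reaction energy of -12.2 kcal/mol in electronic energy between the minima at the two ends of the path at B3LYP-D3(BJ)/def2-SVP in the gas phase.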